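`O[C:9](=[O:8])/[CH:5]=[CH:1]/O`

Which bonds are made and broken among C1, C5, C9 and O8 in `O[C:9](=[O:8])/[CH:5]=[CH:1]/O>>O[C:9]1=[CH:5][CH:1](O)[O:8]1`, and how far does the barrier of this step depend on the calculation behind it? The steps of one class all share one pattern of changing bonds between the same elements; in this step a carbon-oxygen bond forms, a carbon-carbon single bond becomes a double bond, a carbon-carbon double bond becomes a single bond and a carbon-oxygen double bond becomes a single bond; the members are steps that start from one molecule, taken from a public data set and computed anew. The class takes in which changing bonds share an atom and leaves out all else in a structure; in size the members go up to 9 non-hydrogen atoms.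

The one bond to be made is C1-O8, which joins the carbonyl oxygen O8 to the alkene carbon C1. None breaks outright as drawn: C1-C5 drops to a single bond, C9-C5 rises to a double bond and C9-O8 drops to a single bond. The reactant is an unsaturated carboxylic acid, an open chain of three carbons. C9 is the carboxyl carbon: it bears a hydroxy group and the doubly bonded O8, and it is joined to C5. C5 bears one hydrogen and is double-bonded to C1. C1 bears one hydrogen and a hydroxy group, which stands across the double bond from C9 as drawn. At the saddle point the reacting atoms form a ring of four atoms. The product is a four-membered ring of three carbons and one oxygen, closed by the new C1-O8 bond. In it C1 is a saturated ring carbon bearing one hydrogen, its hydroxy group and O8, while C9 bears its hydroxy group and O8.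

On geometries from B3LYP-D3(BJ)/def2-SVP throughout: electronic energies in the gas phase, with barriers from the minimum at the reactant end of the path. 48.0 kcal/mol at B3LYP-D3(BJ)/def2-SVP, 45.9 kcal/mol at ωB97M-V/def2-TZVP: this step's barrier moves by -2.1 kcal/mol between the two. The class's own record, 123 steps computed alike: a median move of -2.1 kcal/mol, eight of ten from -4.3 kcal/mol to -0.6 kcal/mol: this step lies inside that span. Here the allowance outweighs the class's median move, -2.1 kcal/mol; take the barrier at B3LYP-D3(BJ)/def2-SVP of a next step computed alike and add the median of its class; the barrier at ωB97M-V/def2-TZVP should lie within 2.2 kcal/mol of that: eight of ten or more of the counted steps lay inside. This step's own barriers, 48.0 kcal/mol at B3LYP-D3(BJ)/def2-SVP and 45.9 kcal/mol at ωB97M-V/def2-TZVP, differ by 2.1 kcal/mol; adding the median gives 45.9 kcal/mol and leaves 0.0 kcal/mol: within the allowance. The 123 steps counted include this step.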